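`C[n:1]1cc[cH:5][c:7]1N`

Question: what does an amino group on C7, in place of hydrogen, do to the barrier and to the transition state of the shift of H5 from C5 to C7 in the N-methylpyrrole ring?

The structures as drawn come before any number. The amino member is `C[n:1]1cc[cH:5][c:7]1N>>C[N:1]1[CH+]C=[C-:5][C@H:7]1N`, and the hydrogen member is `C[n:1]1cc[cH:5][cH:7]1>>C[N:1]1[CH+]C=[C-:5][CH2:7]1`. In both reactants H5 sits on C5, and C5 is bonded to C7, which in turn is bonded to the ring nitrogen N1, the atom that bears the methyl group. C7-H5 forms and C5-H5 breaks. In the drawn products C7 has four single bonds, C5 carries a formal negative charge, and the ring carbon on the other side of N1 carries a formal positive charge. The varied group sits on C7 itself, the atom that receives H5, and one bond away from C5, the atom that gives it up.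

The forecaster reasoned that the amino lone pair would push electron density into the ring of the reactant and, mistakenly, that this would raise that reactant in energy; such donation raises the HOMO but is in itself stabilising. It reasoned further that the tetrahedral C7 of the product would shut off this donation, and that the electronegative nitrogen should then pull density inductively from the negative centre at C5. The forecaster argued that the hydrogen member would have none of this help. It therefore expected the amino member to have the lower barrier, and it expected a moderate margin since the effect would act through a tetrahedral carbon.

For what follows, energies are given in electronic energy at ωB97X-D3/def2-TZVP in the gas phase, unless something else is named, and a barrier is counted from the reactant as the data set optimised it. The energies at ωB97X-D3/def2-TZVP are those of the data set of Grambow, Pattanaik and Green; the set checked for each saddle point that the motion of the imaginary mode fits the bonds that change and reports no path followed down from any of them; bond orders, charges and any energy named at B3LYP-D3(BJ)/def2-SVP are ours, on the data set's geometries. On which member comes out below: the blind forecast that the amino member would have the lower barrier holds: the barrier in electronic energy at ωB97X-D3/def2-TZVP in the gas phase (above the reactant as the data set optimised it) for the amino member, 73.6 kcal/mol, is lower than that for the hydrogen member, 75.0 kcal/mol. The calculation finds that the barrier in electronic energy at ωB97X-D3/def2-TZVP in the gas phase (above the reactant as the data set optimised it) of the amino member lies 1.4 kcal/mol below that of the hydrogen member. As to the size of that difference, the blind forecast of 2.5 kcal/mol for the gap by which the amino member would lie below the other, both barriers taken in electronic energy at ωB97X-D3/def2-TZVP in the gas phase (above the reactant as the data set optimised it), came out 1.1 kcal/mol too large, which counts as a hit.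

Now the two saddle points, bond by bond. The group stands on C7. The bond to ask about at that atom is C7-H5: C7-H5 at the transition state of the hydrogen member, 1.22 Å, and that bond at the transition state of the amino member, 1.20 Å, are about the same. Next comes the bond at the neighbouring carbon: C5-H5 at the transition state of the hydrogen member, 1.42 Å, is shorter than that bond at the transition state of the amino member, 1.48 Å.

How far has each bond changed? Here by bond order is meant the Wiberg bond order in the IAO basis, at B3LYP-D3(BJ)/def2-SVP on the data set's geometries. For the amino member, C7-H5 has made 67% of its change in bond order at the transition state of the amino member, and C5-H5 has made 72% of its change in bond order. In the computed bond orders at the transition state of the amino member, C5-H5 and C7-H5 are about equally far along. For the hydrogen member, C7-H5 has made 62% of its change in bond order at the transition state of the hydrogen member, and at the transition state of the hydrogen member, C5-H5 and C7-H5 are about equally far along. Setting the two members side by side for the breaking bond, the share of its change in bond order that C5-H5 has made at the transition state of the hydrogen member, 66%, is smaller than that at the transition state of the amino member, 72%. On the position of the saddle point, the transition state is late in both members.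

What remains is the energy of the product side: the reaction energy in electronic energy at ωB97X-D3/def2-TZVP in the gas phase (between the two sides as the data set optimised them) for the hydrogen member, 64.6 kcal/mol, is lower than that for the amino member, 66.2 kcal/mol.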